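The nitrone `CC[N+:5](=[CH2:6])[O-:2]` carries an ethyl group on N5, which bears the formal positive charge; the other two atoms bound to N5 are O2, with the formal negative charge, and the methylene end C6. The imine `C[N:9]=[CH2:8]` carries a methyl group on N9 and has a methylene end, C8. The step as drawn is `CC[N+:5](=[CH2:6])[O-:2].C[N:9]=[CH2:8]>>CC[N:5]1[CH2:6][CH2:8][N:9](C)[O:2]1`. As drawn, from left to right, this step is a 1,3-dipolar cycloaddition of a nitrone to an imine. This way round is one of two ways in which these two partners could add; calculation alone does not settle which way such partners take in an experiment. C6-C8 forms between the two methylene ends, and O2-N9 forms between the oxygen of the nitrone and the nitrogen of the imine. C6-N5 drops to a single bond, and C8-N9 drops to a single bond. The product `CC[N:5]1[CH2:6][CH2:8][N:9](C)[O:2]1` holds a new ring of five atoms, in which O2 links N5 to N9 and all formal charges are gone. Electronic energies in the gas phase, barriers from the separated molecules; both levels on geometries from B3LYP-D3(BJ)/def2-SVP. At B3LYP-D3(BJ)/def2-SVP this step's barrier is 14.9 kcal/mol, at B3LYP-D3(BJ)/def2-TZVP 19.9 kcal/mol: a move by +5.0 kcal/mol. The moves of 65 steps computed alike in its class have the median +5.2 kcal/mol; eight of ten are found in the span from +4.1 kcal/mol to +6.7 kcal/mol: this step lies inside that span. The rule to carry over to a next step of this class computed alike: barrier at B3LYP-D3(BJ)/def2-SVP plus the class's median gives the barrier at B3LYP-D3(BJ)/def2-TZVP, within 1.5 kcal/mol for eight of ten or more of the steps counted. The bare distance between this step's two barriers is 5.0 kcal/mol; after the median is added the sum, 20.1 kcal/mol, stands 0.2 kcal/mol away, within the allowance. This step is not among the 65 steps counted.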